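The bonds to be made and broken carry their labels in this reaction, `CC[n:8]1[n:7][c:3](-c2ccc([N+](=O)[O-])cc2)[o:4][c:9]1=O>>CC[N-:8][N+:7]#[C:3]c1ccc([N+](=O)[O-])cc1.O=[C:9]=[O:4]`: C3-O4 and N8-C9 are the two that break, and the list of bonds made between atoms that start apart is empty. The step drawn here, read from left to right, is a loss of carbon dioxide from a 1,3,4-oxadiazol-2(3H)-one to a nitrile imine.

What do you have on the left? Look at a five-membered ring of N8, N7, C3, O4 and C9. N8 carries an ethyl group and is joined to C9 and N7. C9 carries a carbonyl oxygen outside the ring, and it is also bonded to O4. C3 carries a phenyl ring with a nitro group para to C3. N7 has only its two ring neighbours, N8 and C3.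

What happens when you cut the ring at C3-O4 and N8-C9? It falls into two molecules. One consists of C9, O4 and the carbonyl oxygen: C9-O4 rises to a double bond, and C9 ends up with a double bond to each oxygen. What makes up the other? Read it along the chain: the ethyl group, N8, N7, C3 and the nitrophenyl ring. N8, now bonded to the ethyl group and N7, bears a formal negative charge. N7 bears a formal positive charge, and C3-N7 is drawn as a triple bond.

The level is B3LYP-D3(BJ)/def2-SVP throughout, and the kind of energy is electronic; a solvent model enters by single points alone, on the geometries optimised in the gas phase; barriers are heights above the reactant at its lowest located minimum. For this step the calculation gives a barrier of 52.4 kcal/mol in a conductor-like polarizable continuum model of acetonitrile and of 52.9 kcal/mol in the SMD (solvation model based on density) continuum model of acetonitrile: the change of model shifts the barrier by +0.5 kcal/mol. Across the 111 steps counted in this class, the median shift of the barrier is +0.5 kcal/mol; eight of ten lie between +0.2 kcal/mol and +0.8 kcal/mol; this step, itself counted, lies within that span. With a further step of the class in view, add 0.5 kcal/mol to the value in the conductor-like model of acetonitrile, and the result estimates that step's barrier in the SMD model of acetonitrile, the margin being 0.3 kcal/mol, the farthest that the span runs from its median; the margin is as wide as the shift scatters in the class and says nothing of a model's accuracy; the margin of this class is larger than half of its median shift (0.3 kcal/mol against 0.5 kcal/mol): in eight of ten counted steps the barrier shifts the same way, by +0.2 kcal/mol at one end and +0.8 kcal/mol at the other. Put to this step, the rule gives 52.4 kcal/mol plus 0.5 kcal/mol, or 52.9 kcal/mol: to the tenth the barrier computed in the SMD model of acetonitrile; with nothing added the gap would be 0.5 kcal/mol.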